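Which bonds change in `COC(=O)[c:6]1c(=O)o[cH:9][cH:3][cH:5]1.C/[CH:4]=[CH:1]/Cl>>COC(=O)[C@@:6]12C(=O)O[C@@H:9]([CH:3]=[CH:5]1)[C@H:1](Cl)[C@H:4]2C`, and how high is the barrier of this step? C6 of `COC(=O)[c:6]1c(=O)o[cH:9][cH:3][cH:5]1` carries the ester group, and its ring neighbours are C5 and the ring carbonyl carbon. C9 carries a hydrogen and is bonded to the ring oxygen, which links it through the ring carbonyl group back to C6. C5 and C3 each carry one hydrogen and stand between C6 and C9. In `C/[CH:4]=[CH:1]/Cl` the double bond joins C4, which carries the methyl group, to C1, which carries the chlorine; each of these two carbons also bears one hydrogen, and the methyl group and the chlorine stand trans as drawn.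

As drawn, from left to right, this step is a Diels-Alder reaction of a 2-pyrone with an alkene.

The diene part is the carbon chain C6, C5, C3, C9, drawn with double bonds at C6-C5 and C3-C9 and a single bond at C5-C3. The alkene part is C4-C1. Two bonds form: C6-C4 and C9-C1. C4-C1 drops to a single bond. C6-C5 drops to a single bond, C3-C9 drops to a single bond, and C5-C3 rises to a double bond.

The product `COC(=O)[C@:6]12[CH:5]=[CH:3][C@H:9](OC1=O)[C@H:1](Cl)[C@H:4]2C` is bicyclic: a new six-membered ring of carbons runs through C6, C5, C3, C9, C1 and C4, and the ring carbonyl group and ring oxygen bridge C6 and C9. C6 now has four carbon neighbours, one of them the ester carbon; C9 is saturated and bears the ring oxygen; C1 and C4 are saturated and bear the chlorine and the methyl group.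

Both barriers count from the separated molecules, at B3LYP-D3(BJ)/def2-SVP in the gas phase, with geometries and harmonic frequencies of that level; in this class two molecules meet at the saddle point. Vibrations keep half a quantum each even at absolute zero: the zero-point energy; its change on the way to the saddle point goes into the barrier. The electronic barrier of this step, 17.1 kcal/mol, becomes 18.4 kcal/mol with zero-point energy: the correction amounts to +1.3 kcal/mol. Over 180 counted steps of the class: a median correction of +1.5 kcal/mol, +1.3 kcal/mol to +1.7 kcal/mol for four in five; this step's correction lies at the lower end of that range. An estimate for a further step of the class: its electronic barrier and 1.5 kcal/mol on top, give or take 0.2 kcal/mol; at least four counted steps in five bear that out. 17.1 kcal/mol plus 1.5 kcal/mol makes 18.6 kcal/mol; computed: 18.4 kcal/mol; the gap, 0.2 kcal/mol, lies inside the margin.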